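Which of the two ways of closing a ring from `C[Si](C)(C)[N:2]=[N+:9]=[N-:1]` and `C[C:4]([N+](=O)[O-])=[CH2:5]` has the lower barrier?

Start with the atoms that must react. In the azide the chain of three nitrogens runs N2, N9, N1: N2 carries the trimethylsilyl group, N9 stands in the middle with a formal positive charge, and N1 is the bare terminal nitrogen with a formal negative charge. In the alkene, C4 carries both the nitro group and a methyl group, while C5 is an unsubstituted methylene end. Each end of the azide can meet either end of the double bond, and the two orientations give two different rings.

The substituted carbon at substituted nitrogen path is drawn as `C[Si](C)(C)[N:2]=[N+:9]=[N-:1].C[C:4]([N+](=O)[O-])=[CH2:5]>>C[Si](C)(C)[N:2]1[N:9]=[N:1][CH2:5][C@:4]1(C)[N+](=O)[O-]`. Here N2-C4 and N1-C5 form, and the product is `C[C@]1([N+](=O)[O-])CN=NN1[Si](C)(C)C`. The substituted carbon at terminal nitrogen path is drawn as `C[Si](C)(C)[N:2]=[N+:9]=[N-:1].C[C:4]([N+](=O)[O-])=[CH2:5]>>C[Si](C)(C)[N:2]1[N:9]=[N:1][C@:4](C)([N+](=O)[O-])[CH2:5]1`. Here N2-C5 and N1-C4 form, and the product is `C[C@@:4]1([N+](=O)[O-])[CH2:5][N:2]([Si](C)(C)C)[N:9]=[N:1]1`. Each product is a five-membered ring of N2, N9, N1, C4 and C5, and the silyl group stays on N2 in both. On both paths two new bonds form, C4-C5 drops to a single bond and N2-N9 drops to a single bond. The fork lies in which nitrogen meets which carbon.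

What should the structures alone lead one to think? The forecaster reasoned that the nitro group on C4 would polarize the double bond heavily. It reasoned that C5 would be the electrophilic end of the alkene. The forecaster mistook N1 for the nucleophilic end, which in an azide is the substituted nitrogen, here N2. On that mistaken premise, with an electron-poor alkene, the decisive early contact should be N1 with C5. That contact would put C4 at N2, the pairing of the substituted carbon with the substituted nitrogen. The forecaster argued that the other orientation would force N1 onto C4 and, on the same mistaken premise, that it would fight the polarization of both partners. The forecaster judged that this supposed electronic mismatch would outweigh the weak pull of the silyl group toward C5. The forecaster expected that the substituted carbon at substituted nitrogen path would have the lower barrier.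

Energies are given in electronic energy at ωB97M-V/def2-TZVP//B3LYP-D3(BJ)/def2-SVP in the gas phase and a barrier is counted from the separated molecules, unless something else is named. As to the two barriers, the blind forecast that the substituted carbon at substituted nitrogen path would have the lower barrier does not hold: the barrier in electronic energy above the separated molecules at ωB97M-V/def2-TZVP//B3LYP-D3(BJ)/def2-SVP in the gas phase on the substituted carbon at terminal nitrogen path, 18.0 kcal/mol, and that on the substituted carbon at substituted nitrogen path, 18.6 kcal/mol, are about the same. The barrier in electronic energy above the separated molecules at ωB97M-V/def2-TZVP//B3LYP-D3(BJ)/def2-SVP in the gas phase of the substituted carbon at substituted nitrogen path and that of the substituted carbon at terminal nitrogen path lie 0.6 kcal/mol apart, which counts as about the same. In the calculation, the substituted carbon at terminal nitrogen path and the substituted carbon at substituted nitrogen path lie too close to name a winner.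

The transition states come next. In both, the reacting atoms form a ring of five atoms. By bond order is meant the Wiberg bond order in the IAO basis, by charge the IAO charge, at B3LYP-D3(BJ)/def2-SVP. The two paths are about the same in the mean share of their change in bond order that the two forming bonds have made, the charge on N2, the charge on N1 and the synchronicity, all at the transition state.

The charges on the two carbons of the former double bond remain to be read. The calculation places C4 with a charge of 0.07 e at the transition state of the substituted carbon at substituted nitrogen path beside C5 with a charge of -0.27 e. The rival orientation has C4 with a charge of 0.02 e at the transition state of the substituted carbon at terminal nitrogen path beside C5 with a charge of -0.23 e.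

The two products are different molecules. In `C[C@:4]1([N+](=O)[O-])[CH2:5][N:1]=[N:9][N:2]1[Si](C)(C)C` N2 is bonded to C4 and N1 to C5, whereas in `C[C@@:4]1([N+](=O)[O-])[CH2:5][N:2]([Si](C)(C)C)[N:9]=[N:1]1` N2 is bonded to C5 and N1 to C4. For this pair of rings, the reaction energy in electronic energy between the separate, relaxed molecules of the two sides at ωB97M-V/def2-TZVP//B3LYP-D3(BJ)/def2-SVP in the gas phase on the substituted carbon at terminal nitrogen path, -24.3 kcal/mol, is higher than that on the substituted carbon at substituted nitrogen path, -27.8 kcal/mol.

A final comparison returns to the barriers, where the barrier in electronic energy above the separated molecules at B3LYP-D3(BJ)/def2-SVP in the gas phase on the substituted carbon at substituted nitrogen path, 11.4 kcal/mol, is lower than that on the substituted carbon at terminal nitrogen path, 12.6 kcal/mol.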